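The bonds to make and break come straight off the labels in this reaction: `C[SiH:5](C)[CH2:3]/[CH:6]=[CH:9]/c1ccc(C#N)cc1>>C[SiH:5](C)[C@H:9](c1ccc(C#N)cc1)[CH:6]=[CH2:3]`. The step drawn here, read from left to right, is a 1,3-silyl shift of an allylsilane. Si5-C9 forms and Si5-C3 breaks. Those are the two changes at silicon: one bond made, one bond lost, both at Si5. The carbon chain answers with two changes of its own around C6: C3-C6 rises to a double bond and C6-C9 drops to a single bond. Note to self: keep the two pairs apart, the silicon bonds as forming and breaking, the carbon bonds as changing order.

Start with the reactant. Si5 carries two methyl groups and one hydrogen, and its fourth bond goes to C3. C3 is a methylene carbon, with two hydrogens, and it links silicon to C6. C6 and C9 share the double bond, each with one hydrogen, and that double bond is drawn trans, with C3 on one side and the benzene ring on the other. The benzene ring hangs on C9 and has a cyano group at the para position, opposite the ring carbon joined to C9. The methyl groups, the hydrogen on silicon, the benzene ring and the cyano group keep their bonds as drawn on both sides of the arrow.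

New in the product: C9 bears silicon, hydrogen, the benzene ring and C6, four different groups, and it is drawn as a stereocentre with one configuration. C3 is now the methylene end of a terminal double bond to C6.

Geometries from B3LYP-D3(BJ)/def2-SVP; on them electronic energies in the gas phase, barriers from the reactant at its lowest located minimum. 46.2 kcal/mol at B3LYP-D3(BJ)/def2-SVP, 45.3 kcal/mol at B3LYP-D3(BJ)/def2-TZVP: this step's barrier moves by -0.9 kcal/mol between the two. That move has a median of -1.3 kcal/mol in its class (34 steps computed alike) and runs from -1.6 kcal/mol to -1.1 kcal/mol in eight of ten: this step lies over the upper end of that span. For a next step of this class computed alike: add the class's median to the barrier at B3LYP-D3(BJ)/def2-SVP and allow for 0.3 kcal/mol: so near the sum came to the barrier at B3LYP-D3(BJ)/def2-TZVP in eight of ten or more of these steps. For this step the sum is 44.9 kcal/mol and the barrier at B3LYP-D3(BJ)/def2-TZVP 45.3 kcal/mol: 0.4 kcal/mol apart, outside the allowance.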